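Start with the ring as drawn: `C[C@@H:2]1[C:9](=O)[CH2:3][CH2:5]1` is a four-membered ketone. C9 is the carbonyl carbon. On one side of it sits C2, which carries a methyl group and one hydrogen; on the other side sits C3, a plain methylene. C5, another methylene, closes the ring between C3 and C2. The products are propene, `C[CH:2]=[CH2:5]`, and ketene, `O=[C:9]=[CH2:3]`. To get there, C2-C9 breaks and C5-C3 breaks. C2-C5 rises to a double bond and becomes the alkene, while C3-C9 rises to a double bond and becomes the carbon-carbon link of the ketene. The four ring carbons are the reacting atoms, and they form the ring of four atoms at the transition state.

What would one say from the drawing alone? The forecaster reasoned that the carbonyl group should polarise the bond next to it. It pictured C2 taking on positive character as that bond stretches, and it thought the methyl group would steady this. The forecaster thought the carbonyl oxygen could take up the matching negative character through the emerging ketene. Overlooking that C3 is α to the carbonyl, which can stabilise a radical or a negative charge there, the forecaster mistakenly thought the methylene-methylene bond had nothing to polarise it, so that breaking it would leave only an unstabilised pair of radical ends. It therefore expected C2-C9 to go before C5-C3. The forecaster judged the gap between the two events to be pronounced, so it expected a path in two stages. The saddle point was expected in the middle of the bond changes, since the forecaster reasoned that both ring bonds must largely break and both new double bonds must form. For the height, the forecaster thought this kind of thermal ring cleavage should be demanding.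

Now walk the path. Two conventions come before any figure: barriers are counted from the minimum at the reactant end of the path; unless something else is named they are given in electronic energy, in the gas phase, at B3LYP-D3(BJ)/def2-SVP, and bond orders are Wiberg bond orders in the IAO basis and charges are IAO charges.

The place to look is the top of the hill, at the two ring bonds that have to go. There, 54% into the stretch of the path in which the bonds change, the electronic energy at B3LYP-D3(BJ)/def2-SVP in the gas phase stands at 52.2 kcal/mol above the minimum at the reactant end of the path; C2-C9 is 1.77 Å long (bond order 0.58), C5-C3 is 2.46 Å long (0.34). As for which bond moves when, the blind forecast that C2-C9 would change before C5-C3 along the path does not hold: along the path C5-C3 changes before C2-C9. The location of the summit is settled too: the forecast that the transition state would be central holds: judged by how far the bond changes have come, the transition state is central.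

The climb itself comes out as a 52.2 kcal/mol barrier in electronic energy above the minimum at the reactant end of the path at B3LYP-D3(BJ)/def2-SVP in the gas phase. With the second method on the same geometry, the calculation has a 56.4 kcal/mol barrier in electronic energy above the minimum at the reactant end of the path at ωB97M-V/def2-TZVP//B3LYP-D3(BJ)/def2-SVP in the gas phase. On the height, the blind forecast of 60.0 kcal/mol for the barrier in electronic energy above the minimum at the reactant end of the path at B3LYP-D3(BJ)/def2-SVP in the gas phase lies 7.8 kcal/mol over the calculated value.

Beyond the summit, the thing to watch is what remains of the two ring bonds as propene and ketene part. Close to the product end, 97% into the stretch of the path in which the bonds change, the electronic energy at B3LYP-D3(BJ)/def2-SVP in the gas phase stands at 34.9 kcal/mol above the minimum at the reactant end of the path; C2-C9 is 2.40 Å long (bond order 0.09), C5-C3 is 2.79 Å long (0.02).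

That leaves the profile of the whole run. The blind forecast that the path would run in two stages does not hold: the path runs in one stage.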